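Begin with the groups on the reacting atoms in `CCOC(=O)c1ccc(/[C:1]([N:2]=[N+:9]=[N-:5])=[N:6]\C)cc1>>CCOC(=O)c1ccc(-[c:1]2[n:2][n:9][n:5][n:6]2C)cc1`: C1 carries a benzene ring, N6 carries a methyl group, and N2 carries the rest of an azide group. The step drawn here, read from left to right, is an azide-tetrazole ring closure.

What else does that benzene ring bear? You find an ethyl ester group at the para position to C1. The ester group therefore stands on no reacting atom and on no neighbour of one. Now look closely at the molecule on the left. What is bonded to C1? It has three partners: a ring carbon of the benzene ring, N2 through a single bond, and N6 through a double bond. N6 has just two partners, C1 and the methyl carbon. N2, N9 and N5 make up the azide chain, with a formal plus charge on N9 and a formal minus charge on N5, and the molecule as a whole is neutral. Are N5 and N6 bonded on the left? They are not: the open end of the azide chain and the methyl-bearing nitrogen are separate atoms of one open chain.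

Turn to the right side. What do you see there? A ring of five atoms, running C1, N2, N9, N5, N6 and back to C1, with no formal charges left. Which bond is new? N6-N5 forms, and it is the one bond that does, closing the ring. Does any bond break? None does: every other connection on the left is still there on the right. Three bonds already present change their order instead, with the new ring read in its Kekulé form: C1-N2 gains double-bond character, while N6-C1 and N2-N9 lose bond order. N9-N5, read that way, is double on both sides and falls only in its computed bond order. Where do the groups end up? The benzene ring stays on C1 and the methyl group stays on N6, so they stand on neighbouring ring atoms. N2, N9 and N5 carry no group at all. One molecule goes in and one comes out, with the same atoms on both sides.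

Energies are electronic, at B3LYP-D3(BJ)/def2-SVP in the gas phase, counted from the minimum at the reactant end of the path; how far a bond has come means the share made of its change in Wiberg bond order between the path's two ends. The barrier comes to 13.1 kcal/mol, the reaction energy to -18.1 kcal/mol. The saddle point in numbers: N6-N5 2.19 Å (bond order 0.32). The forming bond has come 23% of its way at the saddle point; the 382 steps of its class computed alike show a median of 36%, eight of ten between 23% and 39%: this step lies at the lower edge of that span, within a point of its end. Halved at the median of their reaction energies, +0.9 kcal/mol, these steps show a median of 25% at the saddle points of the half with the lower reaction energies and of 38% in the other half: in this class the bonds have come less far at the saddle points of the steps with the lower reaction energies; this step is of the half with the lower reaction energies. Taken class by class, 87 classes computed alike: the classes' saddle points lie at a median of 27% in the third with the most downhill median reaction energies (-107.9 kcal/mol to -31.5 kcal/mol), 39% in the middle third, 51% in the third at the uphill end (-9.5 kcal/mol to +39.7 kcal/mol); this step's class, at +0.9 kcal/mol, belongs to the last third; for related steps textbooks know this direction, the more downhill the earlier the saddle point, as the Hammond postulate. A next step of this step's class has 13 points to allow for around the class's median: eight of ten or more of its steps keep within that; less far the lower that next step's reaction energy. At the more reliable ωB97M-V/def2-TZVP the median reaction energy for this step's class would be about -5 kcal/mol in place of +0.9 kcal/mol, so over half of the steps counted for it are downhill, not uphill.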